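`FC(F)(F)[C:3]1=[CH:8][C@H:4]2CC[C@@H:6]1[C:1]2=[O:7]`

Two bonds have to be broken, C4-C1 and C6-C1, and none has to be made between atoms that are apart in the reaction `FC(F)(F)[C:3]1=[CH:8][C@H:4]2CC[C@@H:6]1[C:1]2=[O:7]>>[O+:7]#[C-:1].FC(F)(F)[C:3]1=[CH:6]CC[CH:4]=[CH:8]1`. The step drawn here, read from left to right, is a cheletropic loss of carbon monoxide from a cyclic ketone to a diene.

The reactant, `[O:7]=[C:1]1[C@H:6]2CC[C@@H:4]1[CH:8]=[C:3]2C(F)(F)F`, is a bicyclic ketone with seven ring carbons. C4 and C6 are its two bridgehead atoms, and three bridges join them: the carbonyl carbon C1 on its own, the pair C8 and C3 linked by the ring double bond, and a pair of methylene groups. Three rings can be counted in the drawing: two five-membered rings that share C1, and a six-membered ring that leaves C1 out. C4 bears one hydrogen and is bonded to C8, to C1 and to a methylene group. C6 bears one hydrogen and is bonded to C3, to C1 and to the other methylene group. C8 bears one hydrogen. C3 bears the trifluoromethyl group and no hydrogen, and it stands next to C6, so the two bridgeheads differ as drawn. C1 bears no hydrogen; its three bonds run to C4, to C6 and, as a double bond, to O7.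

With C4-C1 and C6-C1 broken, C1 has O7 as its one neighbour, and the pair leaves the skeleton as `[C-:1]#[O+:7]`. C1-O7 is drawn double in the ketone and triple in this small molecule, with a formal negative charge on C1 and a formal positive charge on O7. In the remaining ring, C4-C8 rises to a double bond, C3-C6 rises to a double bond, and C8-C3 drops to a single bond. The diene `FC(F)(F)[C:3]1=[CH:6]CC[CH:4]=[CH:8]1` thus has one ring, the six-membered ring of the reactant, with C4 and C6 as the ends of its new conjugated pair of double bonds, each bearing one hydrogen and a methylene group.

In this class one molecule passes through the saddle point; level, geometries and harmonic frequencies: B3LYP-D3(BJ)/def2-SVP; an ideal gas, 298.15 K, 1 atm; barriers count from the reactant at its lowest located minimum. The Gibbs free energy of activation is the electronic barrier plus the changes in zero-point energy and thermal enthalpy, plus the entropy term, which is minus the temperature times the change in entropy. The barrier goes from 33.5 kcal/mol in electronic energy to 29.7 kcal/mol in free energy: by -3.8 kcal/mol. One molecule keeps its translation and nearly all its rotation: the entropy term alone comes to -1.8 kcal/mol. In the 383 reactions counted for this class the median correction is -3.0 kcal/mol, four in five from -3.6 kcal/mol to -2.4 kcal/mol; here it lies under that range. For a further reaction of the class: its electronic barrier less 3.0 kcal/mol, margin 0.6 kcal/mol: enough in at least four of five counted reactions. For this reaction the median correction gives 30.5 kcal/mol, the computed barrier 29.7 kcal/mol: a gap of 0.8 kcal/mol, outside the margin.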